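How high is the barrier of this ring closure, and which number should I call the barrier?

Start with the drawing: `CCC(=O)c1ccc(/[C:6]([N:7]=[N+:4]=[N-:9])=[N:1]\C)cc1>>CCC(=O)c1ccc(-[c:6]2[n:7][n:4][n:9][n:1]2C)cc1`. On the left, C6 carries an aryl ring with a propanoyl ketone at the para position, an azide chain attached through N7, and a double bond to N1. N1 carries a methyl group, and N9 is the end of the azide chain. On the right, N1-N9 is a new bond. The product has a five-membered ring of one carbon and four nitrogens. The step drawn here, read from left to right, is an azide-tetrazole ring closure.

The forecaster reasoned that the lone pair of N1 would already face N9 and that little would have to be paid for rotation. The methyl group should make that lone pair more available and should lower the barrier a little. The forecaster reasoned that the ketone would pull density from C6 and make N9 a slightly better acceptor. The forecaster judged the substituents mild and expected a typical barrier for closures of this kind. For the reaction energy, the forecaster reasoned that the gain from the new ring would outweigh what the azide gives up, and it expected a clear release of energy.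

Now to the climb itself. The level is ωB97M-V/def2-TZVP//B3LYP-D3(BJ)/def2-SVP in the gas phase and the energies are given in electronic energy, unless something else is named; a barrier is counted from the reactant at its lowest located minimum. The calculation arrives at a barrier of 13.8 kcal/mol in electronic energy above the reactant at its lowest located minimum at ωB97M-V/def2-TZVP//B3LYP-D3(BJ)/def2-SVP in the gas phase. The blind forecast of 17.0 kcal/mol for the barrier in electronic energy above the reactant at its lowest located minimum at ωB97M-V/def2-TZVP//B3LYP-D3(BJ)/def2-SVP in the gas phase came out 3.2 kcal/mol too high.

Your second question begins with the starting point of the count. The path has a starting point of its own, and from it the calculation reports a barrier of 13.8 kcal/mol in electronic energy above the minimum at the reactant end of the path at ωB97M-V/def2-TZVP//B3LYP-D3(BJ)/def2-SVP in the gas phase.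

Next, keep the geometries and change the level. The barrier in electronic energy above the reactant at its lowest located minimum in the gas phase, always with the saddle point and the minima on both sides as optimised at B3LYP-D3(BJ)/def2-SVP, comes to 13.1 kcal/mol at B3LYP-D3(BJ)/def2-SVP, 13.8 kcal/mol at PBE0-D3(BJ)/def2-TZVP, 14.3 kcal/mol at ωB97X-D/def2-SVP and 13.8 kcal/mol at ωB97M-V/def2-TZVP. Set against the level of the geometries, in electronic energy in the gas phase, the change from B3LYP-D3(BJ)/def2-SVP to ωB97X-D/def2-SVP//B3LYP-D3(BJ)/def2-SVP raises the barrier, counted from the reactant at its lowest located minimum, by 1.2 kcal/mol. Beside that, in electronic energy in the gas phase, the change from B3LYP-D3(BJ)/def2-SVP to PBE0-D3(BJ)/def2-TZVP//B3LYP-D3(BJ)/def2-SVP moves the barrier, counted from the reactant at its lowest located minimum, by 0.8 kcal/mol, which counts as about the same.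

Continuum solvent models come last. Going from the gas phase to a conductor-like polarizable continuum model of acetonitrile at B3LYP-D3(BJ)/def2-SVP, in electronic energy, moves the barrier, counted from the reactant at its lowest located minimum, by 0.5 kcal/mol, which counts as about the same, and going from the gas phase to the SMD (solvation model based on density) continuum model of acetonitrile at B3LYP-D3(BJ)/def2-SVP, in electronic energy, lowers the barrier, counted from the reactant at its lowest located minimum, by 1.2 kcal/mol. A second solvent comes next. Going from the gas phase to a conductor-like polarizable continuum model of toluene at B3LYP-D3(BJ)/def2-SVP, in electronic energy, moves the barrier, counted from the reactant at its lowest located minimum, by 0.2 kcal/mol, which counts as about the same, and going from the gas phase to the SMD (solvation model based on density) continuum model of toluene at B3LYP-D3(BJ)/def2-SVP, in electronic energy, moves the barrier, counted from the reactant at its lowest located minimum, by 0.9 kcal/mol, which counts as about the same.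

Where does the step lead? The calculation reaches a reaction energy in electronic energy between the minima at the two ends of the path at B3LYP-D3(BJ)/def2-SVP in the gas phase that comes to -18.2 kcal/mol. It also reports a reaction energy in electronic energy between the minima at the two ends of the path at ωB97M-V/def2-TZVP//B3LYP-D3(BJ)/def2-SVP in the gas phase that comes to -23.4 kcal/mol. The two sides show a reaction energy in electronic energy between the separate, relaxed molecules of the two sides at ωB97M-V/def2-TZVP//B3LYP-D3(BJ)/def2-SVP in the gas phase that comes to -23.4 kcal/mol. The blind forecast of -15.0 kcal/mol for the reaction energy in electronic energy between the separate, relaxed molecules of the two sides at ωB97M-V/def2-TZVP//B3LYP-D3(BJ)/def2-SVP in the gas phase came out 8.4 kcal/mol too high.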